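Which groups sit on or next to the reacting atoms in `O=[c:4]1[o:7][c:2](-c2ccc(-c3ccc(F)cc3)o2)[n:9][s:3]1>>O=[C:4]=[O:7].Fc1ccc(-c2ccc([C:2]#[N+:9][S-:3])o2)cc1`? The step drawn here, read from left to right, is a loss of carbon dioxide from a 1,3,4-oxathiazol-2-one to a nitrile sulfide.

The molecule on the left is built on a five-membered ring of C2, N9, S3, C4 and O7. C4 lies between S3 and O7 and carries a carbonyl oxygen outside the ring. C2 lies between O7 and N9 and bears the one carbon substituent of the ring, a furan joined through a carbon next to the furan oxygen. The other carbon next to that furan oxygen bears a phenyl ring with fluorine in the para position. N9 and S3 carry no substituent: each has its two ring neighbours and nothing else.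

Which bonds of this ring change? Two bonds break, C2-O7 and S3-C4. The ring opens at these two places and leaves two fragments: C4 with O7 and the carbonyl oxygen, and C2 with N9 and S3. The nitrogen-sulfur bond stays in the same step.

What is new on the right-hand side? C4 now bears two oxygens and nothing else, and C4-O7 is drawn as a double bond, the partner of the old carbonyl bond in carbon dioxide. In the second product C2-N9 is drawn as a triple bond, and C2 bears the furan and N9. N9 carries a formal positive charge, and S3, now a terminal atom, carries a formal negative charge. The furan and the fluorophenyl group are drawn alike on both sides.

Geometries from B3LYP-D3(BJ)/def2-SVP; on them electronic energies in the gas phase, barriers from the reactant at its lowest located minimum. At M06-2X/def2-TZVP this step's barrier is 42.2 kcal/mol, at ωB97M-V/def2-TZVP 42.9 kcal/mol: a move by +0.7 kcal/mol. Over 170 steps of the class, computed alike, that change has a median of +1.1 kcal/mol; its middle eight tenths run from +0.7 kcal/mol to +1.2 kcal/mol: this step lies at the lower edge of that span. What to allow for on a next step of this class computed alike: 0.4 kcal/mol around the barrier at M06-2X/def2-TZVP with the class's median added, as in eight of ten or more of these steps. On this step itself 42.2 kcal/mol with the median added gives 43.3 kcal/mol, 0.4 kcal/mol from the 42.9 kcal/mol at ωB97M-V/def2-TZVP: within that allowance; taken as it is, the barrier at M06-2X/def2-TZVP misses that at ωB97M-V/def2-TZVP by 0.7 kcal/mol; this step is itself among the 170 steps counted.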